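`C[C@H:2](c1cccc(F)c1)/[CH:8]=[CH:4]\[CH:3]=[CH2:5]`

As drawn, the reactant carries three groups and one hydrogen on its tetrahedral carbon C2: a methyl group, a phenyl ring with fluorine meta to the point of attachment, a four-carbon diene chain attached through C8, and the hydrogen H2. The whole step, with labels on the reacting atoms, is `C[C@H:2](c1cccc(F)c1)/[CH:8]=[CH:4]\[CH:3]=[CH2:5]>>C/[C:2](c1cccc(F)c1)=[CH:8]\[CH:4]=[CH:3]/[CH3:5]`. The step drawn here, read from left to right, is a [1,5]-sigmatropic hydrogen shift.

The reactant `[CH2:5]=[CH:3]/[CH:4]=[CH:8]\[C@H:2](C)c1cccc(F)c1` is an open-chain conjugated diene. Its chain runs C8, C4, C3, C5, with one double bond between C8 and C4 and another between C3 and C5. C8, C4 and C3 each bear one hydrogen, and C5 is a methylene end with two hydrogens and no substituent. The double bond between C8 and C4 is drawn cis, with C2 and C3 on the same side of it. C2 is a stereocentre with its configuration specified in the drawing. It is joined to the diene at C8, so C2 and C5 stand at opposite ends of the five-carbon run C2, C8, C4, C3, C5.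

In the step, the bond H2-C2 breaks and the bond H2-C5 forms. C2-C8 rises to a double bond, and so does C4-C3, while C8-C4 drops to a single bond, as does C3-C5. What is new in the product `[CH3:5]/[CH:3]=[CH:4]\[CH:8]=[C:2](/C)c1cccc(F)c1` is a methyl group at C5, which now holds the former H2, and an alkene carbon at C2, which bears the methyl group and the aryl ring and has lost its stereocentre. The double bond between C4 and C3 is drawn cis, and across the one between C2 and C8 the methyl group on C2 stands on the same side as C4.

Electronic energies in the gas phase, barriers from the reactant at its lowest located minimum; both levels on geometries from B3LYP-D3(BJ)/def2-SVP. This step's barrier reads 34.5 kcal/mol at B3LYP/def2-SVP and 32.5 kcal/mol at B3LYP-D3(BJ)/def2-SVP, a move by -2.0 kcal/mol. The 502 steps of its class computed alike show -1.2 kcal/mol in the median for that change, eight of ten between -2.9 kcal/mol and +0.6 kcal/mol: this step lies inside that span. Add the class's median to a barrier at B3LYP/def2-SVP: in eight of ten or more of these steps the sum lay within 1.8 kcal/mol of the barrier at B3LYP-D3(BJ)/def2-SVP; on a next step of the class allow for as much. This step's own sum, 33.3 kcal/mol, misses its barrier at B3LYP-D3(BJ)/def2-SVP by 0.8 kcal/mol: within the allowance.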